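Note to self: azide plus alkene, one saddle point, several levels.

The azide `CC(C)[N:9]=[N+:8]=[N-:7]` has an isopropyl group on N9, the nitrogen at one end of the chain. N8 stands in the middle with the formal positive charge, and N7 is the other end with the formal negative charge. The alkene `C[C:1](C)=[CH:5]OC(F)(F)F` has two methyl groups on C1, while C5 holds a hydrogen and a trifluoromethoxy group. The product as drawn is `CC(C)[N:9]1[N:8]=[N:7][C:1](C)(C)[C@@H:5]1OC(F)(F)F`, a five-membered ring of N9, N8, N7, C1 and C5. Each group stays on its atom. Two bonds form, N9-C5 and N7-C1. C5-C1 drops to a single bond, and N9-N8 drops to a single bond.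

The step drawn here, read from left to right, is a 1,3-dipolar cycloaddition of an azide to an alkene.

The saddle point and the minima on both sides were optimised at B3LYP-D3(BJ)/def2-SVP in the gas phase. At the saddle point the reacting atoms form a ring of five atoms. Every other level below is a single point on those geometries. How high is the barrier at the level of the optimisation, and what is the reaction energy there? How far do those numbers differ from level to level?

Convention for these notes: unless something else is named, barriers are counted from the separated molecules and given in electronic energy, in the gas phase, at B3LYP-D3(BJ)/def2-SVP. The calculation gives a barrier of 14.7 kcal/mol in electronic energy above the separated molecules at B3LYP-D3(BJ)/def2-SVP in the gas phase. The whole step has a reaction energy that comes to -32.4 kcal/mol in electronic energy between the separate, relaxed molecules of the two sides at B3LYP-D3(BJ)/def2-SVP in the gas phase.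

What happens when the basis set alone changes? On those geometries, one change of basis set brings a barrier of 13.9 kcal/mol in electronic energy above the separated molecules at B3LYP-D3(BJ)/6-31G(d)//B3LYP-D3(BJ)/def2-SVP in the gas phase. Its companion is a reaction energy that comes to -33.6 kcal/mol in electronic energy between the separate, relaxed molecules of the two sides at B3LYP-D3(BJ)/6-31G(d)//B3LYP-D3(BJ)/def2-SVP in the gas phase. From B3LYP-D3(BJ)/def2-SVP to B3LYP-D3(BJ)/6-31G(d)//B3LYP-D3(BJ)/def2-SVP the barrier, counted from the separated molecules, moves by 0.8 kcal/mol: the two values count as about the same; both barriers are in electronic energy in the gas phase.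

The next basis set brings a barrier of 20.4 kcal/mol in electronic energy above the separated molecules at B3LYP-D3(BJ)/def2-TZVP//B3LYP-D3(BJ)/def2-SVP in the gas phase. Beside it stands a reaction energy that comes to -24.1 kcal/mol in electronic energy between the separate, relaxed molecules of the two sides at B3LYP-D3(BJ)/def2-TZVP//B3LYP-D3(BJ)/def2-SVP in the gas phase. From B3LYP-D3(BJ)/def2-SVP to B3LYP-D3(BJ)/def2-TZVP//B3LYP-D3(BJ)/def2-SVP the barrier, counted from the separated molecules, rises by 5.7 kcal/mol; both barriers are in electronic energy in the gas phase.

What do these same geometries give with a different functional? Here the calculation has a barrier of 14.9 kcal/mol in electronic energy above the separated molecules at PBE0-D3(BJ)/def2-SVP//B3LYP-D3(BJ)/def2-SVP in the gas phase. The step then has a reaction energy that comes to -39.5 kcal/mol in electronic energy between the separate, relaxed molecules of the two sides at PBE0-D3(BJ)/def2-SVP//B3LYP-D3(BJ)/def2-SVP in the gas phase. From B3LYP-D3(BJ)/def2-SVP to PBE0-D3(BJ)/def2-SVP//B3LYP-D3(BJ)/def2-SVP the barrier, counted from the separated molecules, moves by 0.2 kcal/mol: the two values count as about the same; both barriers are in electronic energy in the gas phase.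

Staying with that functional and changing the basis set, the same geometries carry a barrier of 19.9 kcal/mol in electronic energy above the separated molecules at PBE0-D3(BJ)/def2-TZVP//B3LYP-D3(BJ)/def2-SVP in the gas phase. Next to it goes a reaction energy that comes to -32.8 kcal/mol in electronic energy between the separate, relaxed molecules of the two sides at PBE0-D3(BJ)/def2-TZVP//B3LYP-D3(BJ)/def2-SVP in the gas phase. From B3LYP-D3(BJ)/def2-SVP to PBE0-D3(BJ)/def2-TZVP//B3LYP-D3(BJ)/def2-SVP the barrier, counted from the separated molecules, rises by 5.2 kcal/mol; both barriers are in electronic energy in the gas phase.

One more functional remains to write down. On the same geometries it comes with a barrier of 18.7 kcal/mol in electronic energy above the separated molecules at ωB97X-D/def2-SVP//B3LYP-D3(BJ)/def2-SVP in the gas phase. For the whole step it has a reaction energy that comes to -39.7 kcal/mol in electronic energy between the separate, relaxed molecules of the two sides at ωB97X-D/def2-SVP//B3LYP-D3(BJ)/def2-SVP in the gas phase. From B3LYP-D3(BJ)/def2-SVP to ωB97X-D/def2-SVP//B3LYP-D3(BJ)/def2-SVP the barrier, counted from the separated molecules, rises by 4.0 kcal/mol; both barriers are in electronic energy in the gas phase.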